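To get from the left side to the right side of `CC(=O)[N-:8][N+:5](C)=[CH2:9].CO[C:6]#[CH:2]>>CO[C:6]1=[CH:2][CH2:9][N:5](C)[N:8]1C(C)=O`, which bonds have to be made, and between which atoms? As drawn, from left to right, this step is a 1,3-dipolar cycloaddition of an azomethine imine to an alkyne.

Two bonds form, C9-C2 and N8-C6. Does anything break as drawn? No: what changes besides is the order of two existing bonds. C9-N5 drops to a single bond, and C2-C6 drops from a triple to a double bond.

Now take the two molecules in turn. What is `[CH2:9]=[N+:5](C)[N-:8]C(C)=O`? It holds a chain of three reacting atoms, C9, N5 and N8. C9 is a methylene end, with two hydrogens and a double bond to N5. N5 carries the formal positive charge and a methyl group. N8 carries the formal negative charge and an acetyl group, so a carbonyl carbon stands directly next to it.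

And `[CH:2]#[C:6]OC`? Here the two reacting atoms are the ends of the triple bond. C2 bears one hydrogen. C6 bears a methoxy group, so an oxygen stands directly on that carbon.

Which end meets which? The labels tell you. C9-C2 forms between the methylene end and the hydrogen-bearing alkyne carbon. N8-C6 forms between the acetyl-bearing nitrogen and the methoxy-bearing alkyne carbon.

What comes out? The product `CO[C:6]1=[CH:2][CH2:9][N:5](C)[N:8]1C(C)=O` is a five-membered ring of three carbons and two neighbouring nitrogens. Walk round it by the labels: C6 is joined to C2 by the ring's double bond, C2 to C9, C9 to N5, N5 to N8, and N8 to C6. Each group stays on its atom: you find the methoxy group on C6, one hydrogen on C2, two hydrogens on C9, the methyl group on N5 and the acetyl group on N8. The formal charges of the left side are gone, and the product as drawn bears none. Look finally at C6: in the product it holds the methoxy oxygen and N8, and it is also one end of the ring's double bond.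

Energies are electronic, at B3LYP-D3(BJ)/def2-SVP in the gas phase, counted from the complex of the two partners; how far a bond has come means the share made of its change in Wiberg bond order between the path's two ends. The barrier comes to 9.2 kcal/mol, the reaction energy to -62.6 kcal/mol. The saddle point in numbers: C9-C2 2.16 Å (bond order 0.33) and N8-C6 2.54 Å (bond order 0.15). 24%: so far, on the mean, the two forming bonds have come at the saddle point; over 57 steps of the class, computed alike, the median is 24%, and the middle eight tenths run from 23% to 26%: this step lies at that median. These steps split at their median reaction energy, -58.7 kcal/mol: the more downhill half has its saddle points at a median of 24%, the other half at 25%: in this class the two halves do not part clearly; this step is of the more downhill half. Beside two other classes computed alike, from the most downhill on, each with its median reaction energy and the median of how far the bonds have come at its saddle points: this step's class, 57 steps: -58.7 kcal/mol, 24%; a Claisen-type [3,3]-sigmatropic rearrangement of an allyl vinyl or allyl aryl ether, sulfide or amine, 2,117 steps: -16.3 kcal/mol, 44%; a cheletropic loss of sulfur dioxide from a 3-sulfolene to a diene, 408 steps: +1.1 kcal/mol, 54%. At the more reliable ωB97M-V/def2-TZVP the median reaction energy for the cheletropic loss of sulfur dioxide from a 3-sulfolene to a diene would be about +14 kcal/mol in place of +1.1 kcal/mol.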